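Notes on this one, starting with what hangs on the reacting atoms. In the enamine `C=[CH:4][N:6](C)C`, C4 carries one hydrogen and is double-bonded to a methylene end, and its third neighbour is N6, which carries two methyl groups. So C4 is the inner carbon of a vinyl group and N6 the nitrogen of a dimethylamino group. In formamidine `[H]/[N:2]=[CH:7]/N`, C7 carries one hydrogen and an amino group, N2 carries one hydrogen, and C7 and N2 are joined by a double bond. The two molecules combine into a single molecule, drawn as `C=[CH:4][NH:2][C@H:7](N)[N:6](C)C`. Its class: steps of two public data sets, computed anew, in which bonds between the same elements form, break and change their order in the same pattern.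

Here two bonds form, one breaks, and a fourth changes its order, all among the atoms C4, N6, C7 and N2. N6-C4 breaks, which takes the dimethylamino group off the vinyl group. N6-C7 forms, which puts that same group on the formamidine carbon. C4-N2 forms, which joins the vinyl group to the formamidine nitrogen. C7-N2 drops to a single bond. At the saddle point the reacting atoms form a ring of four atoms, with N6, C4, N2 and C7 in that sequence around it. The carbon-carbon double bond stays as drawn, and so do the methyl groups on N6, the amino group and the hydrogen on C7, and the hydrogens on C4 and N2. What is new in the product is the pair of bonds C4-N2 and N6-C7: C4 now bears N2 in place of N6, N2 bears C4, C7 and its hydrogen, and C7 bears three nitrogen atoms and a hydrogen, as a stereocentre with the configuration drawn.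

The geometries come from B3LYP-D3(BJ)/def2-SVP; the barriers, electronic energies in the gas phase, count from the separated molecules. From B3LYP/def2-SVP to B3LYP-D3(BJ)/def2-SVP this step's barrier goes from 66.2 kcal/mol to 58.9 kcal/mol: by -7.3 kcal/mol. Among the 106 steps of its class computed alike the median move is -6.7 kcal/mol; between -8.1 kcal/mol and -5.1 kcal/mol lie eight of ten: this step lies inside that span. The barrier at B3LYP/def2-SVP with the class's median added came within 1.6 kcal/mol of the barrier at B3LYP-D3(BJ)/def2-SVP in eight of ten or more of these steps: allow for as much on a next step of the class. This step's own sum, 59.5 kcal/mol, misses its barrier at B3LYP-D3(BJ)/def2-SVP by 0.6 kcal/mol: within the allowance; taken as it is, the barrier at B3LYP/def2-SVP misses that at B3LYP-D3(BJ)/def2-SVP by 7.3 kcal/mol; this step is one of the 106 steps counted.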